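I start with what is drawn. `O=[C:7]=[C:3](Cl)Cl` has two chlorines on C3, and C3 is double-bonded to C7, the carbonyl carbon. `[CH:8]#[C:1]CCOC` is a terminal alkyne. C8 carries one hydrogen. C1 carries the chain: two methylene groups, then the ether oxygen, then a methyl group. The two alkyne carbons are different, and the two carbons of the other molecule are different as well.

Now I pair them up. One pairing is `O=[C:7]=[C:3](Cl)Cl.COCC[C:1]#[CH:8]>>COCC[C:1]1=[CH:8][C:3](Cl)(Cl)[C:7]1=O`. There C7 binds C1 and C3 binds C8, giving `COCC[C:1]1=[CH:8][C:3](Cl)(Cl)[C:7]1=O`. I call this the substituted carbon to carbonyl carbon path: C7 goes to the carbon with the chain. The other pairing is `O=[C:7]=[C:3](Cl)Cl.COCC[C:1]#[CH:8]>>COCC[C:1]1=[CH:8][C:7](=O)[C:3]1(Cl)Cl`. There C7 binds C8 and C3 binds C1, giving `COCC[C:1]1=[CH:8][C:7](=O)[C:3]1(Cl)Cl`. That is the unsubstituted carbon to carbonyl carbon path. Each product holds a four-membered ring. Two bonds form on each path, and they are different bonds. On both paths C3-C7 drops to a single bond and C1-C8 drops to a double bond. The fork is clear: the same four carbons, joined in two ways.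

For the bonds I need one yardstick: by bond order is meant the Wiberg bond order in the IAO basis, at B3LYP-D3(BJ)/def2-SVP. Now I write down what is open. How long are the forming bonds at each transition state? Which of the two has come further? How high is each barrier, counted from the same two separated molecules? What tells the two transition states apart?

I take the substituted carbon to carbonyl carbon path now. Its saddle point shows 2.75 Å for C3-C8 and 1.71 Å for C7-C1 at the transition state of the substituted carbon to carbonyl carbon path. Which new bond has come further there? At the transition state of the substituted carbon to carbonyl carbon path, C3-C8 is less advanced than C7-C1.

Next comes the unsubstituted carbon to carbonyl carbon path. Here the optimised structure has 2.94 Å for C3-C1 and 1.89 Å for C7-C8 at the transition state of the unsubstituted carbon to carbonyl carbon path. I ask the same question of this pair of bonds. At the transition state of the unsubstituted carbon to carbonyl carbon path, C3-C1 is less advanced than C7-C8.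

Both geometries are on the table, and I turn to the energies. What follows is electronic energy at ωB97M-V/def2-TZVP on geometries from B3LYP-D3(BJ)/def2-SVP in the gas phase, with each barrier counted from the separated molecules, wherever nothing else is named. I set the two barriers side by side. Going from the unsubstituted carbon to carbonyl carbon path to the substituted carbon to carbonyl carbon path raises the barrier in electronic energy above the separated molecules at ωB97M-V/def2-TZVP//B3LYP-D3(BJ)/def2-SVP in the gas phase by 5.5 kcal/mol, from 14.0 kcal/mol to 19.5 kcal/mol. That gives the verdict of the computed paths: the unsubstituted carbon to carbonyl carbon path is favoured over the substituted carbon to carbonyl carbon path, of the paths computed. The calculation also holds a second pair of barriers, on the geometry's own footing: the barrier in electronic energy above the separated molecules at B3LYP-D3(BJ)/def2-SVP in the gas phase on the substituted carbon to carbonyl carbon path, 11.1 kcal/mol, is higher than that on the unsubstituted carbon to carbonyl carbon path, 6.9 kcal/mol. Now the two products. The reaction energy in electronic energy between the separate, relaxed molecules of the two sides at ωB97M-V/def2-TZVP//B3LYP-D3(BJ)/def2-SVP in the gas phase on the substituted carbon to carbonyl carbon path, -56.0 kcal/mol, is higher than that on the unsubstituted carbon to carbonyl carbon path, -57.4 kcal/mol.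

Next I compare the two saddle points, one question at a time. Where do they stand along their paths? In the calculation, the transition state is early in both paths. How evenly do the two forming bonds share the work on each path? The synchronicity at the transition state of the unsubstituted carbon to carbonyl carbon path, 0.26, is smaller than that at the transition state of the substituted carbon to carbonyl carbon path, 0.44. How far have the forming bonds come, taken as a pair? The mean share of their change in bond order that the two forming bonds have made at the transition state of the substituted carbon to carbonyl carbon path, 36%, is larger than that at the transition state of the unsubstituted carbon to carbonyl carbon path, 23%.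

Does that mean share go along with the barrier here?

In this pair the lower barrier in electronic energy above the separated molecules at ωB97M-V/def2-TZVP//B3LYP-D3(BJ)/def2-SVP in the gas phase goes with the smaller mean share of their change in bond order that the two forming bonds have made at the transition state.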